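I look at the step as drawn: `[CH2:1](CCC[N:5](C[C@H]1[C@H]2C[C@H](C2(C)C)CC1)Cc1ccc(C(NO)=O)cc1)[Br:3]>>c1(C[N+:5]2(C[C@H]3[C@@H]4C(C)(C)[C@@H](C4)CC3)CCC[CH2:1]2)ccc(cc1)C(=O)NO.[Br-:3]`. The forecaster reasoned that a neutral reactant would give a separated cation and anion.

Read left to right, the step is a cyclisation in which an amine displaces bromide from its own chain.

I read the structures next. N5 carries a chain of four carbons. C1 is the terminal carbon of that chain and bears Br3. So N5-C1 forms and C1-Br3 breaks. The new ring in the product has five atoms. That much I can commit to from the drawing alone.

Now the height of the barrier. The forecaster reasoned that nothing would stabilise the growing charge separation. It expected a late transition state for that reason. The forecaster thought attack at a primary carbon would be easy. It judged bromide a good leaving group. The forecaster thought the two substituents on N5 should help to stabilise the developing positive charge. It expected only a modest effect from the bicyclic unit. The forecaster assumed no significant help from the hydroxamic acid group. The forecaster inferred one barrier figure from these points.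

Then the two bonds. The forecaster expected C1-Br3 to be strongly stretched at the transition state. It reasoned that N5-C1 should stay clearly longer than in the product because of the constrained ring closure. Each of those expectations came down to one figure. I move on to the calculation.

A neural network potential named OrbMol v2 gave energies and structures. The measure is gas-phase electronic energy, from the minimum at the start of the path, save where noted.

How high is the climb? The calculation finds a barrier that comes to 27.3 kcal/mol. The blind forecast of 25.0 kcal/mol for the barrier proved 2.3 kcal/mol too low. The barrier is that of a single starting conformer.

What about the two sides of the step? Next comes a 2.1 kcal/mol reaction energy from one end of the path to the other, where the products stay together as an ion pair.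

I go to the bonds now, one at a time. The Wiberg bond orders were computed with GFN2-xTB.

C1-Br3 comes up for me here. In the reactant I find C1-Br3 at 1.95 Å at the reactant end of the path. The saddle point has a C1-Br3 separation of 2.53 Å at the transition state. The guess of 2.55 Å for C1-Br3 ended up 0.02 Å too long. The same picture carries C1-Br3 with a bond order of 0.53.

One bond remains, and I stay at the saddle point for it. There I read N5-C1 with a bond order of 0.34. The product shows an N5-C1 distance of 1.53 Å in the path's last minimum. The computed saddle point has N5-C1 at 2.02 Å in the transition state. The forecast of 2.08 Å for N5-C1 proved 0.06 Å too long. The potential imitates ωB97M-V in def2-TZVPD. The uphill reaction energy belongs to the gas phase. A polar solvent stabilises the ammonium and bromide ions, and there such a ring closure runs downhill.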